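`[CH2:5]=[N+:3]=[N-:8].CC(C)(C)O/[CH:6]=[CH:9]/C`

Five atoms, C5, N3, N8, C9 and C6, close the ring in which the bonds change, and the reaction as drawn shows them: `[CH2:5]=[N+:3]=[N-:8].CC(C)(C)O/[CH:6]=[CH:9]/C>>CC(C)(C)O[C@@H:6]1[CH2:5][N:3]=[N:8][C@H:9]1C`. C5-C6 and N8-C9 are the two new bonds. C5-N3 drops to a single bond. C6-C9 drops to a single bond. The tert-butoxy group stands on C6 and the methyl group on C9.

As drawn, from left to right, this step is a 1,3-dipolar cycloaddition of a diazo compound to an alkene.

How high is the barrier of this step? Before any figure can answer, what has to be known: which kind of energy, counted from where, at which level, in which medium? For a start, here the level is ωB97M-V/def2-TZVP//B3LYP-D3(BJ)/def2-SVP in the gas phase, energies are told in electronic energy and a barrier is measured from the separated molecules, save where something else is named. The step then has a barrier of 19.9 kcal/mol at ωB97M-V/def2-TZVP//B3LYP-D3(BJ)/def2-SVP in the gas phase, in electronic energy, above the separated molecules.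

A sceptic asks next what the vibrations do to that figure. The calculation arrives at a barrier of 21.6 kcal/mol at ωB97M-V/def2-TZVP//B3LYP-D3(BJ)/def2-SVP in the gas phase, in electronic energy with zero-point energy, above the separated molecules. And what of enthalpy? Here the step shows a barrier of 20.7 kcal/mol at ωB97M-V/def2-TZVP//B3LYP-D3(BJ)/def2-SVP in the gas phase, in enthalpy, above the separated molecules. Free energy comes next, in its harmonic form, and the saddle point stands at a barrier of 33.0 kcal/mol at ωB97M-V/def2-TZVP//B3LYP-D3(BJ)/def2-SVP in the gas phase, in free energy (harmonic, 1 atm), above the separated molecules.

What of the softest vibrations? The treatment of low modes after Grimme places each vibration's entropy between that of a harmonic oscillator and that of a free rotor, the softer the vibration the closer to the rotor, while zero-point energy and enthalpy stay harmonic. This treatment brings the step to a barrier of 33.5 kcal/mol at ωB97M-V/def2-TZVP//B3LYP-D3(BJ)/def2-SVP in the gas phase, in free energy (low modes after Grimme, 1 atm), above the separated molecules.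

Change the standard state, and what is left? The harmonic treatment arrives at a barrier of 31.1 kcal/mol at ωB97M-V/def2-TZVP//B3LYP-D3(BJ)/def2-SVP in the gas phase, in free energy (harmonic, 1 M), above the separated molecules. The low-mode treatment arrives at a barrier of 31.6 kcal/mol at ωB97M-V/def2-TZVP//B3LYP-D3(BJ)/def2-SVP in the gas phase, in free energy (low modes after Grimme, 1 M), above the separated molecules.

The level is still open: what does each one give? On the geometries optimised at B3LYP-D3(BJ)/def2-SVP, the saddle point's and those of the minima on both sides, the barrier in electronic energy above the separated molecules in the gas phase comes to 16.6 kcal/mol at B3LYP-D3(BJ)/def2-SVP, 21.6 kcal/mol at B3LYP/6-31G(d), 17.3 kcal/mol at M06-2X/6-31G(d), 17.7 kcal/mol at PBE0-D3(BJ)/def2-TZVP and 19.9 kcal/mol at ωB97M-V/def2-TZVP. A reader also has to know the direction of each change, one at a time. In electronic energy in the gas phase, the change from B3LYP-D3(BJ)/def2-SVP to B3LYP/6-31G(d)//B3LYP-D3(BJ)/def2-SVP raises the barrier, counted from the separated molecules, by 5.0 kcal/mol. In electronic energy in the gas phase, the change from B3LYP-D3(BJ)/def2-SVP to PBE0-D3(BJ)/def2-TZVP//B3LYP-D3(BJ)/def2-SVP raises the barrier, counted from the separated molecules, by 1.1 kcal/mol. In electronic energy in the gas phase, the change from B3LYP-D3(BJ)/def2-SVP to M06-2X/6-31G(d)//B3LYP-D3(BJ)/def2-SVP moves the barrier, counted from the separated molecules, by 0.7 kcal/mol: the two values count as about the same.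

The medium remains to be asked about, and acetonitrile comes in two models. The barrier, counted from the separated molecules, rises by 1.7 kcal/mol on the way from the gas phase into a conductor-like polarizable continuum model of acetonitrile, at B3LYP-D3(BJ)/def2-SVP, in electronic energy. The barrier, counted from the separated molecules, moves by 0.8 kcal/mol on the way from the gas phase into the SMD (solvation model based on density) continuum model of acetonitrile, at B3LYP-D3(BJ)/def2-SVP, in electronic energy: the two values count as about the same. Toluene is the other solvent to check. The barrier, counted from the separated molecules, moves by 0.1 kcal/mol on the way from the gas phase into the SMD (solvation model based on density) continuum model of toluene, at B3LYP-D3(BJ)/def2-SVP, in electronic energy: the two values count as about the same.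

Where does the step lead? The step shows a reaction energy of -24.5 kcal/mol at B3LYP-D3(BJ)/def2-SVP in the gas phase, in electronic energy, between the minima at the two ends of the path. The step has a reaction energy of -33.1 kcal/mol at ωB97M-V/def2-TZVP//B3LYP-D3(BJ)/def2-SVP in the gas phase, in electronic energy, between the minima at the two ends of the path.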